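`[CH3:1][OH:5].CC(C)(c1ccccc1F)[CH:6]=[O:2]>>[CH2:1]=[O:5].CC(C)(c1ccccc1F)[CH2:6][OH:2]`

`[CH3:1][OH:5].CC(C)(c1ccccn1)[CH:6]=[O:2]>>[CH2:1]=[O:5].CC(C)(c1ccccn1)[CH2:6][OH:2]`

Read from left to right, both reactions drawn here are of one class: each is an uncatalysed transfer of two hydrogens from an alcohol to a carbonyl group.

The single change between the two structures lies in the aromatic ring of the aldehyde: the 2-fluorophenyl member has a benzene ring with a fluorine on the carbon ortho to the point of attachment, and the 2-pyridyl member has a pyridine ring with its nitrogen in that ortho position. In both members the ring is attached to a quaternary carbon that also bears two methyl groups and the aldehyde carbon C6, which is double-bonded to O2. The changed group therefore sits further off: the quaternary carbon lies between it and C6, and it stands neither on a reacting atom nor next to one. The partner in both members is methanol, in which C1 carries H1 and O5 carries H5. The H1-C6 and H5-O2 bonds form, while the H1-C1 and O5-H5 bonds break. C1-O5 rises to a double bond, and C6-O2 drops to a single bond. The products of each reaction are formaldehyde and a primary alcohol, in which C6 bears the former H1 and O2 bears the former H5, with the aromatic ring still on the quaternary carbon.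

The zero of both barriers is the separated molecules; no structure is optimised anew in the solvent model: the geometries are the gas-phase ones; two barriers that lie 1.0 kcal/mol or less apart count as too close to call; the numbers compared are electronic energies at B3LYP-D3(BJ)/def2-SVP. In the gas phase the barrier is 22.0 kcal/mol for the 2-fluorophenyl member and 19.7 kcal/mol for the 2-pyridyl member; between the two lies a gap of 2.3 kcal/mol, the 2-pyridyl member being the lower. In a conductor-like polarizable continuum model of acetonitrile one finds a barrier of 23.9 kcal/mol for the 2-fluorophenyl member and of 22.5 kcal/mol for the 2-pyridyl member; the gap is 1.4 kcal/mol, and the lower barrier is the 2-pyridyl member's. With the change of medium the 2-fluorophenyl member's barrier moves by +1.9 kcal/mol and the 2-pyridyl member's by +2.8 kcal/mol; taken as the 2-pyridyl member's barrier less the 2-fluorophenyl member's, the gap is -2.3 kcal/mol in the gas phase and -1.4 kcal/mol in the conductor-like model of acetonitrile, a move of 0.9 kcal/mol. For the 251 pairs counted in this class, which 227 reactions make up, barriers move by 2.4 kcal/mol in the median, gaps by 0.4 kcal/mol, each taken without its sign; in eight of ten pairs the gap moves by 0.9 kcal/mol at most; of the 135 pairs whose gap is called in the gas phase, the order in the conductor-like model of acetonitrile is the same in 110, the reverse in none and too close to call in 25; this pair is one of those counted. Should a further pair of this class come up, the gap in the gas phase stands for the gap in the conductor-like model of acetonitrile, give or take 0.9 kcal/mol in eight cases of ten; against a gap's 0.4 kcal/mol, a barrier's own median move is 2.4 kcal/mol: twice as much or more; what is counted is what the change of medium does to a pair's gap, not the error of the continuum model. The gap of this pair moves by 0.9 kcal/mol, which lies within the 0.9 kcal/mol that covers eight cases of ten; the 2-pyridyl member has the lower barrier in the gas phase and in the conductor-like model of acetonitrile alike: the order holds.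

How often such an estimate holds was counted on some computed cases of the class; for further cases it may hold less often.

B3LYP-D3(BJ)/def2-SVP puts the gas-phase barriers too low: on the same geometries ωB97M-V/def2-TZVP gives 30.9 kcal/mol for the 2-fluorophenyl member and 28.7 kcal/mol for the 2-pyridyl member.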